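How high is the barrier when this ruthenium hydride meets this aryl ketone? Here is the step: `Cc1ccccc1NC(=O)COc1ccccc1[C:5](C)=[O:4].[RuH:1]<-1<-2<-3<-4<-56(<-[NH2:3]CC[N]6S(C)(=O)=O)<-[c]6(C)[cH]1[c]2(C)[cH]5[c]3(C)[cH]64>>Cc1ccccc1NC(=O)COc1ccccc1[C@@H:5](C)[OH:4].[Ru:1]<-1<-2<-3<-4<-56([N](S(C)(=O)=O)CC[NH:3]6)<-[cH]6[c]5([cH]4[c]3([cH]2[c]61C)C)C`

What happens here is a transfer of two hydrogens, one from ruthenium and one from nitrogen, to a carbonyl group. The ketone carbon C5 carries a methyl group and a benzene ring, and that ring has an ortho ether side chain ending in a tolyl amide. Coordinates and energies are those of a neural network potential named OrbMol v2. In the starting complex Ru1 holds mesitylene and a mesylated ethylenediamine. Besides those, H1 sits on Ru1 and H3 sits on N3. As the drawing has it, C5-H1 and O4-H3 form, and Ru1-H1 and N3-H3 break. At the start and at the end the two drawn molecules lie together as a single complex. The aromatic ring on C5 points away from the ring ligand of Ru1, and the opposite arrangement was not computed.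

The forecaster saw the drawing, the kind of step, the method and a note on the starting form, and no number. The forecaster reasoned that the step ran as one concerted but uneven outer-sphere transfer, with hydride H1 moving ahead of proton H3 and the ketone staying off the metal, held by a hydrogen bond from N3-H3 to O4. It judged that the mesyl group made the hydride somewhat less eager while helping the electron-poor metal left behind (the latter a mistake, as mesyl withdraws electrons and weakens its nitrogen's donation to the metal), and that the electron-rich mesitylene ring helped the hydride leave. It reasoned that the aryl ring with its ortho alkoxy donor left C5 only modestly electrophilic, that losing that conjugation cost some energy, and that the missing contact between the arene and the aryl group added a slight penalty. It still expected a small barrier, as the energy was counted from a hydrogen-bonded minimum. It weighed a weak ruthenium-hydride bond and a carbonyl pi bond against strong carbon-hydrogen and oxygen-hydrogen bonds, noted the unsaturated metal in the product, and expected a roughly thermoneutral step, perhaps slightly uphill, if the alcohol stayed hydrogen-bonded to N3. At the saddle point it expected hydride transfer to be well advanced but incomplete, with Ru1-H1 stretched only moderately.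

Now the calculation. OrbMol v2 was fitted to ωB97M-V/def2-TZVPD; a small network taught at that level on similar steps corrected the electronic energies. Zero-point energy is not part of the electronic energies, and a hydrogen moves in this step. Gas-phase electronic energy is meant, measured from the first minimum. The calculation finds a barrier that comes to 25.4 kcal/mol. The start is one located arrangement of the partners, in one conformer, which need not be the lowest. The step ends 3.4 kcal/mol above its start. The end state then faces a barrier that comes to 22.0 kcal/mol for the way back. The guess for the barrier, 9.0 kcal/mol, came out 16.4 kcal/mol too low. For end minus start the guess came to 1.0 kcal/mol, 2.4 kcal/mol too low.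

On to the geometry. C5-H1 is 1.23 Å at the top of the barrier. Ru1-H1 is 1.98 Å at the top of the barrier. At the top of the barrier N3-H3 stands at 1.14 Å. O4-H3 is 1.40 Å at the top of the barrier. The hydride still bridges metal and carbon at the transition state, nearer to carbon, while the proton is on the move. Ru1-N3 is 2.09 Å at the top of the barrier. O4-C5 is 1.33 Å at the top of the barrier. The angle Ru1-H1-C5 is 139° at the top of the barrier. The angle N3-H3-O4 is 161° at the top of the barrier. On C5-H1 in the transition state the forecaster gave 1.55 Å, which is 0.32 Å too long. On Ru1-H1 at the saddle the forecaster named 1.73 Å, which is 0.25 Å too short.

Limits to keep in mind: a stop on the way, at an ion pair in which only the hydride has moved, is not ruled out by this method, and it would mean a second saddle point. No bond lengths are given for the start and the end, as too few were checked. The earlier and later steps of the cycle were not calculated.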